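What could the forecaster see? Only the drawn structures, the list of bonds that change, and the question asked. It saw no length, no bond order, no energy. I want the same view before I look at anything else.

The reactant is `[H]/N=[CH:6]\[NH:2][C@@H:8](C)[O:3]C`. The products are `[H]/[N:2]=[CH:8]\C` and `[H]/N=[CH:6]\[O:3]C`. I read the bonds off the drawing. C8 carries a methyl group, N2 and the methoxy oxygen O3. N2 is also bonded to C6. Between reactant and products, C6-O3 forms. N2-C6 breaks. C8-O3 breaks. C8-N2 rises to a double bond. The four reacting atoms C6, N2, C8 and O3 make a ring of four at the saddle point. One molecule gives two.

Now the forecaster's reasoning. The forecaster pictured O3 bridging the two carbons in a rough square. It reasoned that overlap in such a square would be poor, so the barrier should be high. The forecaster thought two things would ease it. It expected the lone pair on N2 to push toward C8 and help C8-O3 loosen. It expected iminium character at C8 and alkoxide character on O3. The forecaster judged C6 to be electron rich and a reluctant taker of oxygen, so it expected the new C6-O3 contact to stay long. The forecaster assumed the net exchange would be close to thermoneutral, so it expected a central transition state. It guessed that C8-O3 would be the longer of the two oxygen contacts. For the barrier it expected a value typical of a four-centre group transfer helped by lone pairs.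

I commit to that view and turn to the calculation.

Bond orders (Wiberg, IAO basis) and IAO charges are ours, at B3LYP-D3(BJ)/def2-SVP on the geometries of the RGD1 data set. The saddle point and the energies are that set's own: electronic energies at B3LYP-D3/TZVP in the gas phase, each side as the set optimised it, each molecule on its own. The set assigned the saddle point to this reaction with a trained classifier, and it reports no path followed from it at a DFT level.

I take geometry before energy. The saddle point shows C6-O3 at 1.76 Å and N2-C6 at 1.79 Å and C8-O3 at 1.99 Å at the transition state. Next I ask what these lengths are worth as bonds. The calculation gives a C6-O3 bond order of 0.53 and an N2-C6 bond order of 0.54. For the bond from C8 to oxygen it gives a C8-O3 bond order of 0.33. The bond between C8 and N2 comes out with a C8-N2 bond order of 1.46. How far has each bond come? On the two bonds at C6: C6-O3 has made 49% of its change in bond order, and N2-C6 has made 54% of its change in bond order. On the third: C8-O3 has made 65% of its change in bond order. Over the set: on average the three forming and breaking bonds stand at 56% of their change in bond order. The calculation also gives a synchronicity of 0.92 at the transition state.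

Then the charges. The calculation puts O3 with a charge of -0.45 e at the transition state and C8 with a charge of 0.17 e. Beside them stand C6 with a charge of 0.22 e and N2 with a charge of -0.42 e.

Now the energies. The calculation gives a barrier above the reactant that comes to 71.5 kcal/mol. For the step as a whole it gives a 19.6 kcal/mol reaction energy. At this level, with the products separate, the calculation puts the step further uphill than the nearly thermoneutral exchange the forecaster assumed. For the way back it gives a reverse barrier above the separate products that comes to 51.9 kcal/mol.

I go item by item. On the position of the saddle point: the blind forecast that the transition state would be central holds: this is a central transition state. On the forming bond: the blind forecast of 1.95 Å for C6-O3 at the transition state was 0.19 Å too long. On the breaking bond to oxygen: the forecast of 2.05 Å for C8-O3 was 0.06 Å too long, which counts as a hit. On the height: the blind forecast of 37.0 kcal/mol for the barrier was 34.5 kcal/mol too low.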